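Which groups sit at the reacting atoms? In `COC(=O)[CH:3]=[N+:9]=[N-:8]`, C3 bears a methyl ester group and one hydrogen, and a chain of double bonds runs from C3 through N9, with its formal positive charge, to N8, with its formal negative charge. In `CC[C:2](C)=[CH2:1]`, C1 is a methylene end, doubly bonded to C2, which bears a methyl group and an ethyl group.

What do these two molecules give? The one product is `CC[C@:2]1(C)[C@H:3](C(=O)OC)[N:9]=[N:8][CH2:1]1`.

The step drawn here, read from left to right, is a 1,3-dipolar cycloaddition of a diazo compound to an alkene.

Which bonds are new on the product side? C3-C2 forms, linking the carbon with the ester group to the carbon with the methyl and ethyl groups. N8-C1 forms, linking the end nitrogen to the methylene carbon. These two new bonds close a ring of five atoms: C3, C2, C1, N8 and N9.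

Which bonds are gone? C3-N9 drops to a single bond, and C2-C1 drops to a single bond. Neither N9 nor N8 carries a formal charge in the product. C3 and C2 are drawn as stereocentres, each with a defined configuration.

One set of geometries, optimised at B3LYP-D3(BJ)/def2-SVP, serves both levels; all energies are electronic energies in the gas phase; reaction energies are differences between the separate, relaxed molecules of the two sides.

From M06-2X/def2-TZVP to ωB97M-V/def2-TZVP this step's reaction energy goes from -25.9 kcal/mol to -30.4 kcal/mol: the reaction energy shifts by -4.5 kcal/mol.

Over 719 counted steps of this class, the shift has a median of -4.3 kcal/mol, eight of ten from -4.9 kcal/mol to -3.6 kcal/mol; among those counted, this step lies inside that span.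

With a further step of this class in hand, take 4.3 kcal/mol off the value at M06-2X/def2-TZVP, and the result estimates that step's reaction energy at ωB97M-V/def2-TZVP; 0.7 kcal/mol is the margin, that span's farthest reach from its median; that margin is on the change of level alone.

Worked on this step, -25.9 kcal/mol less 4.3 kcal/mol makes -30.2 kcal/mol; the calculation at ωB97M-V/def2-TZVP has -30.4 kcal/mol; the two values lie 0.2 kcal/mol apart, inside the margin.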